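How high is the barrier of the step `O=[C:6]1[CH2:5][C:9](Cl)=[CH:7][C@H:4](c2ccccc2)[O:8]1>>O=[C:6]=[O:8].Cl[C:9](=[CH2:5])/[CH:7]=[CH:4]/c1ccccc1`, and what does "the barrier" mean for it?

The drawn reactant is a six-membered ring that holds an ester group. C4 carries the phenyl group and is bonded to the ring oxygen O8. O8 is bonded to the carbonyl carbon C6, and C6 to the methylene carbon C5. C5 is bonded to C9, which carries the chlorine and stands in a double bond to C7. In the step, C4-O8 and C5-C6 break. C5-C9 and C7-C4 rise to double bonds, and C9-C7 drops to a single bond. O8-C6 rises to a double bond, so C6 and O8 leave as carbon dioxide.

The step drawn here, read from left to right, is a retro-hetero-Diels-Alder loss of carbon dioxide from a 3,6-dihydro-2-pyranone to a diene.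

The forecaster mistook the methylene, which is both allylic and α to the carbonyl, for an unactivated one, and reasoned that breaking C5-C6 there would be the costly part of the step. It reasoned that the phenyl group on C4 would ease the transition state. The forecaster judged that carbon dioxide would be an exceptionally stable fragment, and that the reaction should run downhill on electronic energy.

For the numbers, barriers are counted from the reactant at its lowest located minimum; unless something else is named they are given in electronic energy, in the gas phase, at ωB97M-V/def2-TZVP//B3LYP-D3(BJ)/def2-SVP. The climb to the saddle point comes to a 37.0 kcal/mol barrier in electronic energy above the reactant at its lowest located minimum at ωB97M-V/def2-TZVP//B3LYP-D3(BJ)/def2-SVP in the gas phase. The blind forecast of 38.0 kcal/mol for the barrier in electronic energy above the reactant at its lowest located minimum at ωB97M-V/def2-TZVP//B3LYP-D3(BJ)/def2-SVP in the gas phase came out 1.0 kcal/mol too high, which counts as a hit.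

Zero-point energy is the first correction, and the calculation has a 34.9 kcal/mol barrier in electronic energy with zero-point energy above the reactant at its lowest located minimum at ωB97M-V/def2-TZVP//B3LYP-D3(BJ)/def2-SVP in the gas phase. Enthalpy gives a 35.0 kcal/mol barrier in enthalpy above the reactant at its lowest located minimum at ωB97M-V/def2-TZVP//B3LYP-D3(BJ)/def2-SVP in the gas phase. The free energy of activation is the difference in Gibbs free energy between the saddle point and the reactant, the quantity that enters the rate of the step. The harmonic treatment gives a 35.4 kcal/mol barrier in free energy (harmonic, 1 atm) above the reactant at its lowest located minimum at ωB97M-V/def2-TZVP//B3LYP-D3(BJ)/def2-SVP in the gas phase. Treating the low modes separately brings a 34.9 kcal/mol barrier in free energy (low modes after Grimme, 1 atm) above the reactant at its lowest located minimum at ωB97M-V/def2-TZVP//B3LYP-D3(BJ)/def2-SVP in the gas phase. With the other standard state, the harmonic treatment has a 35.4 kcal/mol barrier in free energy (harmonic, 1 M) above the reactant at its lowest located minimum at ωB97M-V/def2-TZVP//B3LYP-D3(BJ)/def2-SVP in the gas phase. The low-mode treatment then has a 34.9 kcal/mol barrier in free energy (low modes after Grimme, 1 M) above the reactant at its lowest located minimum at ωB97M-V/def2-TZVP//B3LYP-D3(BJ)/def2-SVP in the gas phase.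

The same saddle point can also be read at other levels. With the saddle point and the minima on both sides kept as optimised at B3LYP-D3(BJ)/def2-SVP, the barrier in electronic energy above the reactant at its lowest located minimum in the gas phase comes to 29.7 kcal/mol at B3LYP-D3(BJ)/def2-SVP, 29.1 kcal/mol at B3LYP/6-31G(d), 37.5 kcal/mol at M06-2X/6-311+G(d,p), 37.9 kcal/mol at M06-2X/def2-TZVP and 37.0 kcal/mol at ωB97M-V/def2-TZVP. Taking these one at a time, in electronic energy in the gas phase, the change from B3LYP-D3(BJ)/def2-SVP to B3LYP/6-31G(d)//B3LYP-D3(BJ)/def2-SVP moves the barrier, counted from the reactant at its lowest located minimum, by 0.6 kcal/mol, which counts as about the same. Next, in electronic energy in the gas phase, the change from B3LYP-D3(BJ)/def2-SVP to M06-2X/6-311+G(d,p)//B3LYP-D3(BJ)/def2-SVP raises the barrier, counted from the reactant at its lowest located minimum, by 7.8 kcal/mol. Then, in electronic energy in the gas phase, the change from B3LYP-D3(BJ)/def2-SVP to M06-2X/def2-TZVP//B3LYP-D3(BJ)/def2-SVP raises the barrier, counted from the reactant at its lowest located minimum, by 8.2 kcal/mol.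

Continuum media come last. Going from the gas phase to a conductor-like polarizable continuum model of acetonitrile at B3LYP-D3(BJ)/def2-SVP, in electronic energy, lowers the barrier, counted from the reactant at its lowest located minimum, by 4.5 kcal/mol. With the other model, going from the gas phase to the SMD (solvation model based on density) continuum model of acetonitrile at B3LYP-D3(BJ)/def2-SVP, in electronic energy, lowers the barrier, counted from the reactant at its lowest located minimum, by 3.3 kcal/mol. Next, going from the gas phase to a conductor-like polarizable continuum model of toluene at B3LYP-D3(BJ)/def2-SVP, in electronic energy, lowers the barrier, counted from the reactant at its lowest located minimum, by 2.3 kcal/mol. Then, going from the gas phase to the SMD (solvation model based on density) continuum model of toluene at B3LYP-D3(BJ)/def2-SVP, in electronic energy, lowers the barrier, counted from the reactant at its lowest located minimum, by 1.5 kcal/mol.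

What remains is where the step leads. The path ends at a reaction energy of -3.2 kcal/mol in electronic energy between the minima at the two ends of the path at ωB97M-V/def2-TZVP//B3LYP-D3(BJ)/def2-SVP in the gas phase. The path also shows a reaction energy of -5.6 kcal/mol in electronic energy between the minima at the two ends of the path at B3LYP-D3(BJ)/def2-SVP in the gas phase. The two sides have a reaction energy of -1.4 kcal/mol in electronic energy between the separate, relaxed molecules of the two sides at ωB97M-V/def2-TZVP//B3LYP-D3(BJ)/def2-SVP in the gas phase. On the overall balance, the blind forecast of -8.0 kcal/mol for the reaction energy in electronic energy between the separate, relaxed molecules of the two sides at ωB97M-V/def2-TZVP//B3LYP-D3(BJ)/def2-SVP in the gas phase came out 6.6 kcal/mol too low.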